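`Cl/[CH:5]=[CH:9]\[CH:7]=[CH2:4].O=C[CH:3]=[CH2:2]`

As drawn, chlorine sits on C5, an end carbon of the diene, and a formyl group sits on C3 of the dienophile, while C4 and C2 are methylene ends: `Cl/[CH:5]=[CH:9]\[CH:7]=[CH2:4].O=C[CH:3]=[CH2:2]>>O=C[C@@H:3]1[CH2:4][CH:7]=[CH:9][C@@H:5](Cl)[CH2:2]1`. As drawn, from left to right, this step is a Diels-Alder reaction. The left side holds two molecules. The diene `[CH2:4]=[CH:7]/[CH:9]=[CH:5]\Cl` is an open chain of four carbons, C5, C9, C7 and C4, drawn with its chlorine and C7 on the same side of the C9-C5 double bond. The dienophile `[CH2:2]=[CH:3]C=O` has its one carbon-carbon double bond at C3-C2. The right side holds one molecule, `O=C[C@@H:3]1[CH2:4][CH:7]=[CH:9][C@@H:5](Cl)[CH2:2]1`, a six-membered carbon ring bearing chlorine and the formyl group. Two bonds form: C4-C3 and C5-C2. They join the methylene end of the diene to the formyl-bearing carbon of the dienophile, and the chlorine-bearing end of the diene to the methylene end of the dienophile. Each of C9-C5, C4-C7 and C3-C2 drops to a single bond, and C7-C9 rises to a double bond. In the product, C5 and C3 are drawn as stereocentres. Geometries, harmonic frequencies and energies are all computed at B3LYP-D3(BJ)/def2-SVP in the gas phase; the two reaction energies told here are taken between the separate, relaxed molecules of the two sides, as the product side's energy less the reactant side's; the class is one in which two molecules become one. The electronic reaction energy of this step, -45.8 kcal/mol, becomes -40.5 kcal/mol with zero-point energy: the correction amounts to +5.3 kcal/mol. Zero-point energy is what vibrations hold even at absolute zero; where two molecules join, part of their translation and rotation turns into new vibrations, which add to the product side's zero-point energy. Class aside, over 22,029 computed steps in which two molecules become one, none larger than 28 non-hydrogen atoms, the median of the corrections is +4.5 kcal/mol and four in five fall between +3.4 kcal/mol and +5.6 kcal/mol; without a class to go by, the estimate is the electronic reaction energy plus 4.5 kcal/mol, give or take 1.1 kcal/mol. That margin comes from the classes counted, most of them cycloadditions, and holds less often outside them. In this one class 4,083 steps are counted: median correction +5.1 kcal/mol, four fifths of them between +3.6 kcal/mol and +5.6 kcal/mol; this step's own correction lies inside that range. With the class known, add 5.1 kcal/mol to a further step's electronic reaction energy to get the one with zero-point energy, with a margin of 1.5 kcal/mol (how far that range reaches from its median); the two margins come from how far the corrections scatter; the error of the level itself is in neither. On this step, by the count of molecules alone, -45.8 kcal/mol plus 4.5 kcal/mol gives -41.3 kcal/mol, 0.8 kcal/mol from the computed -40.5 kcal/mol: inside the count's margin of 1.1 kcal/mol. The class's rule on this step: -45.8 kcal/mol plus 5.1 kcal/mol gives -40.7 kcal/mol, 0.2 kcal/mol from the computed -40.5 kcal/mol, inside the class's margin of 1.5 kcal/mol; the nearer estimate is the class's.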